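`Fc1cc(F)cc([N:10]=[C:6]=[N:7]c2cc(F)cc(F)c2)c1.[O:4]=[CH:1][OH:5]`

The bonds to be made and broken are N10-H5, C6-O4 and O5-H5, and they stand in the reaction as drawn: `Fc1cc(F)cc([N:10]=[C:6]=[N:7]c2cc(F)cc(F)c2)c1.[O:4]=[CH:1][OH:5]>>Fc1cc(F)cc([NH:10]/[C:6](=[N:7]/c2cc(F)cc(F)c2)[O:4][CH:1]=[O:5])c1`. As drawn, from left to right, this step is an addition of a carboxylic acid to a carbodiimide over a ring of six, giving the O-acylisourea.

The carbodiimide `Fc1cc(F)cc([N:10]=[C:6]=[N:7]c2cc(F)cc(F)c2)c1` has C6 as its central carbon, with a double bond to N10 on one side and a double bond to N7 on the other. N10 and N7 each carry a phenyl ring with fluorine on its two meta positions, which gives the molecule four fluorine atoms in all. The partner `[O:4]=[CH:1][OH:5]` is formic acid: C1 bears one hydrogen, a double bond to O4 and a single bond to O5, and O5 holds H5. The carbonyl oxygen O4 forms the new bond to C6. H5 passes from O5 to N10, so O5-H5 breaks and N10-H5 forms. Within the acid, O4-C1 drops to a single bond and C1-O5 rises to a double bond. N10-C6 drops to a single bond. In the product `[O:5]=[CH:1][O:4]/[C:6](=[N:7]\c1cc(F)cc(F)c1)[NH:10]c1cc(F)cc(F)c1`, C6 bears three neighbours: O4, N10 and N7. N10 bears the former H5, C6 and its fluorinated phenyl ring, while N7 bears no hydrogen. O4 links C6 to C1, and C1 with O5 and its hydrogen makes up a formyl group on O4.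

Every barrier here is an electronic energy at B3LYP-D3(BJ)/def2-SVP; every barrier is taken from the separated molecules; nothing was optimised in a solvent model: the gas-phase geometries are kept, and the energy in such a model is computed on them as they are. This step has a barrier of 6.4 kcal/mol in a conductor-like polarizable continuum model of acetonitrile and one of 6.9 kcal/mol in the SMD (solvation model based on density) continuum model of acetonitrile: the change of model shifts the barrier by +0.5 kcal/mol. In the class as counted, 69 steps, the shifts centre on a median of +0.8 kcal/mol, with eight of ten inside +0.5 kcal/mol to +1.2 kcal/mol; this step is one of the counted; it lies at the lower edge of that span. As for a further step of this class, add 0.8 kcal/mol to the value in the conductor-like model of acetonitrile, and the result estimates that step's barrier in the SMD model of acetonitrile, the margin being 0.4 kcal/mol (so far does the span reach from its median); the margin takes up the spread of the shift: how near a continuum model comes to a real solvent is another matter. For the step at hand, 6.4 kcal/mol plus 0.8 kcal/mol gives 7.2 kcal/mol, beside 6.9 kcal/mol computed in the SMD model of acetonitrile, and that leaves 0.3 kcal/mol, inside the margin; without the 0.8 kcal/mol of the rule the gap is 0.5 kcal/mol. For steps of this kind the more reliable ωB97M-V/def2-TZVP puts the gas-phase barrier about 6 kcal/mol higher than B3LYP-D3(BJ)/def2-SVP does.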